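`CC[N:7]=[N+:4]=[N-:1].C[C:5](C=O)=[CH2:6]>>CC[N:7]1[N:4]=[N:1][CH2:6][C@@:5]1(C)C=O`

`CC[N:7]=[N+:4]=[N-:1].COC[C:5](C)=[CH2:6]>>CC[N:7]1[N:4]=[N:1][CH2:6][C@@:5]1(C)COC`

The two reactions shown share their class: either one, taken from left to right as drawn, is a 1,3-dipolar cycloaddition of an azide to an alkene.

Same in both: the left-hand side holds ethyl azide, its chain N7, N4, N1 with the ethyl group on N7, and an alkene with a C5-C6 double bond, a methylene carbon at C6 and a methyl group on C5. Each left-hand side is two separate molecules; each right-hand side is one, with a five-membered ring of N7, N4, N1, C6 and C5. The right-hand side has two bonds that the left-hand side lacks: N7-C5 forms and N1-C6 forms. C5-C6 drops to a single bond, and N7-N4 drops to a single bond. Every atom pair bonded on the left is bonded on the right, so no connection is gone. The formal charges on N4 and N1 are gone, though: the right-hand side is drawn neutral.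

One group is changed: the formyl member has a formyl group on C5, the methoxymethyl member a methoxymethyl group on C5. On each side the group stands directly on an atom whose bonds change: on the left the alkene carbon C5, on the right the ring carbon C5, bonded to N7 and C6. In the formyl member the carbonyl carbon is the atom bonded to C5; in the methoxymethyl member a methylene carbon is, with the ether oxygen one atom beyond it.

At neither level is a structure relaxed again: reactants and products stand as optimised at B3LYP-D3(BJ)/def2-SVP; what is compared throughout is the electronic reaction energy in the gas phase; lower means more negative or less positive, and a lower member is named only where the two differ by more than 1.0 kcal/mol; both reaction energies are defined alike: the difference between the separate, relaxed molecules of the two sides, with the left-hand side subtracted.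

At B3LYP-D3(BJ)/def2-SVP the reaction energy of the formyl member is -24.2 kcal/mol and that of the methoxymethyl member -29.9 kcal/mol, so that the methoxymethyl member lies 5.7 kcal/mol lower.

The reaction energies at B3LYP-D3(BJ)/def2-TZVP are -17.2 kcal/mol (the formyl member) and -22.0 kcal/mol (the methoxymethyl member); the methoxymethyl member's reaction energy is the lower of the two, by 4.8 kcal/mol.

On paper, the methoxymethyl member's reaction forwards and the formyl member's backwards add up to an exchange, whose energy is the methoxymethyl member's reaction energy less the formyl member's.

Putting B3LYP-D3(BJ)/def2-TZVP in place of B3LYP-D3(BJ)/def2-SVP shifts the formyl member's reaction energy by +7.0 kcal/mol and the methoxymethyl member's by +7.9 kcal/mol; that takes the difference from -5.7 kcal/mol to -4.8 kcal/mol: a change of 0.9 kcal/mol.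

From 758 reactions of this class 837 pairs were formed and counted: a reaction energy shifts by 6.8 kcal/mol in the median, a difference by 0.5 kcal/mol (sizes only); eight in ten differences change by 1.0 kcal/mol at most; a lower member is named at B3LYP-D3(BJ)/def2-SVP in 574 pairs; at B3LYP-D3(BJ)/def2-TZVP that member stays lower in 490, gives way in 1, and the call is too close in 83; this pair was itself counted for the class.

If a further pair from the class is to be judged, the difference at B3LYP-D3(BJ)/def2-SVP is kept as the estimate at B3LYP-D3(BJ)/def2-TZVP, with 1.0 kcal/mol either way covering eight cases out of ten; the ranking is kept in 490 of 574 ranked pairs; for a single reaction energy the median shift is 6.8 kcal/mol: at least twice a difference's 0.5 kcal/mol; whether either level is right in itself, these counts do not say.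

This pair's own difference changes by 0.9 kcal/mol between the two settings, within the rule's 1.0 kcal/mol; at B3LYP-D3(BJ)/def2-SVP as at B3LYP-D3(BJ)/def2-TZVP, the lower reaction energy belongs to the methoxymethyl member.

How often such an estimate holds was counted on some computed cases of the class; for further cases it may hold less often.

On the same geometries the more reliable ωB97M-V/def2-TZVP gives reaction energies of -27.9 kcal/mol for the formyl member and -32.4 kcal/mol for the methoxymethyl member.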